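The bonds to be made and broken in `C[C@@H:4]([CH3:5])[Se@@:1](c1ccc(F)cc1)=[O:6]>>C[CH:4]=[CH2:5].Fc1ccc([Se:1][OH:6])cc1` are three: H5-O6 forms, while H5-C5 and C4-Se1 break. As drawn, from left to right, this step is a selenoxide syn elimination.

What is the starting molecule? It is the selenoxide `CC(C)[Se@](=O)c1ccc(F)cc1`, a single neutral molecule. Its selenium atom, Se1, bears three groups: O6, drawn with a double bond; a para-fluorophenyl ring; and an isopropyl group, attached through C4. The drawing marks Se1 as a stereocentre.

What sits at the carbon atoms that react? C4 is the central carbon of the isopropyl group. It bears Se1, one hydrogen, an unlabelled methyl group and C5. C5 is the other methyl group of the isopropyl unit, and H5 is one of its three hydrogens.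

Which parts stand outside the change? The unlabelled methyl group stays on C4 on both sides of the arrow. The ring stays on Se1, with its fluorine opposite the carbon attached to selenium. Neither part has a bond on the list of changes.

What is new on the right of the arrow? One molecule has become two. Se1-O6 drops to a single bond, and C5-C4 rises to a double bond, which gives propene, `[CH2:5]=[CH:4]C`. In it, C4 bears the methyl group and one hydrogen, and C5 bears two hydrogens. The second product is the selenenic acid `[OH:6][Se:1]c1ccc(F)cc1`, in which O6 bears the former H5 and Se1 bears O6 and the ring. No atom on either side is drawn with a formal charge.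

The geometries come from B3LYP-D3(BJ)/def2-SVP; the barriers, electronic energies in the gas phase, count from the reactant at its lowest located minimum. The barrier of this step: 17.9 kcal/mol at B3LYP-D3(BJ)/def2-SVP; 20.5 kcal/mol at B3LYP-D3(BJ)/def2-TZVP; the move, +2.6 kcal/mol. Its class, 57 steps computed alike, has a median of +2.6 kcal/mol for that change, with eight of ten from +1.7 kcal/mol to +3.2 kcal/mol: this step lies inside that span. What to allow for on a next step of this class computed alike: 0.9 kcal/mol around the barrier at B3LYP-D3(BJ)/def2-SVP with the class's median added, as in eight of ten or more of these steps. For this step the sum is 20.5 kcal/mol and the barrier at B3LYP-D3(BJ)/def2-TZVP 20.5 kcal/mol: 0.0 kcal/mol apart, within the allowance; with nothing added the two barriers lie 2.6 kcal/mol apart; this step is itself among the 57 steps counted.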